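Of the two molecules in this step, which one pays more to reach the transition state? The reaction as drawn is `Fc1c(F)c(F)c([N:3]=[N+:8]=[N-:6])c(F)c1F.Fc1cc(F)cc([C:9]#[N:5])c1>>Fc1cc(F)cc(-[c:9]2[n:3](-c3c(F)c(F)c(F)c(F)c3F)[n:8][n:6][n:5]2)c1`. As drawn, from left to right, this step is a 1,3-dipolar cycloaddition of an organic azide to a cyano group. Partner A is `[N-:6]=[N+:8]=[N:3]c1c(F)c(F)c(F)c(F)c1F`, which bears N3, N6 and N8, and partner B is `[N:5]#[C:9]c1cc(F)cc(F)c1`, which bears N5 and C9.

N3 is the azide nitrogen that bears the ring, N6 is the terminal nitrogen, and N8 stands between them. C9 and N5 are the two ends of the cyano group. N3-C9 and N6-N5 form, and no bond breaks as drawn. The product holds a five-membered ring of four nitrogens and one carbon. The ring on N3 carries five fluorine atoms, and the ring on C9 carries two. Two further questions stand open. Do the two new bonds grow in step, and which partner gives electrons to the other?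

By bond order is meant the Wiberg bond order in the IAO basis, by charge the IAO charge, at B3LYP-D3(BJ)/def2-SVP. How long are the two new bonds at the saddle point, and how far has each come? The optimised structure, with a single imaginary frequency of 447i cm-1, has N3-C9 at 1.94 Å and N6-N5 at 2.02 Å at the transition state. For comparison, the finished ring has an N3-C9 distance of 1.37 Å at the product end of the path and an N6-N5 distance of 1.35 Å. On the bond orders, the bond order of N3-C9 at the transition state, 0.39, and that of N6-N5, 0.41, are about the same. On average the two forming bonds stand at 32% of their change in bond order at the transition state, and at the transition state, N3-C9 and N6-N5 are about equally far along. Within the azide chain and the cyano group, the calculation finds a bond order of 2.12 for N8-N6 at the transition state and a bond order of 2.42 for C9-N5. The transition state is early, and along the path the bonds change in one stage.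

Which way do electrons go? The frontier orbitals offer one measure: the gap from the HOMO of partner A to the LUMO of partner B at B3LYP-D3(BJ)/def2-SVP, 4.8 eV, is smaller than the gap from the HOMO of partner B to the LUMO of partner A at B3LYP-D3(BJ)/def2-SVP, 6.0 eV. The charges offer another: partner A has given up 0.03 e of charge at the transition state, and partner B has taken up 0.03 e of charge at the transition state.

Now the cost of the step. Energies are given in free energy (low modes after Grimme, 1 M) at PBE0-D3(BJ)/def2-SVP//B3LYP-D3(BJ)/def2-SVP in the gas phase and a barrier is counted from the separated molecules, unless something else is named. The step carries a barrier of 32.1 kcal/mol in free energy (low modes after Grimme, 1 M) above the separated molecules at PBE0-D3(BJ)/def2-SVP//B3LYP-D3(BJ)/def2-SVP in the gas phase. Returning to the two molecules and the price of bending each into shape, the electronic distortion energy of partner A at B3LYP-D3(BJ)/def2-SVP in the gas phase, 26.2 kcal/mol, is larger than that of partner B, 10.0 kcal/mol. Set against these costs is an electronic interaction energy of -16.7 kcal/mol between the two distorted partners at the transition state at B3LYP-D3(BJ)/def2-SVP in the gas phase. Where does the step end, once the ring is closed? It ends with a -20.0 kcal/mol reaction energy in free energy (low modes after Grimme, 1 M) between the separate, relaxed molecules of the two sides at PBE0-D3(BJ)/def2-SVP//B3LYP-D3(BJ)/def2-SVP in the gas phase. On the same geometries the more reliable ωB97M-V/def2-TZVP gives this step a reaction energy of -13.2 kcal/mol in free energy. On the same geometries ωB97M-V/def2-TZVP puts this step's barrier 4.8 kcal/mol higher than PBE0-D3(BJ)/def2-SVP does.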